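Two bonds have to be dealt with in `C[N:7]([CH2:3][CH:5]=[CH2:2])[C:1](C#N)=[CH2:4]>>C/[N:7]=[C:1](\C#N)[CH2:4][CH2:2][CH:5]=[CH2:3]`: C4-C2 forms and N7-C3 breaks. The rest can be read from the drawn structures. In the reactant `C[N:7]([CH2:3][CH:5]=[CH2:2])[C:1](C#N)=[CH2:4]`, N7 carries a methyl group, the allyl chain through C3, and the carbon C1, which bears the cyano group and is doubly bonded to the methylene end C4. In the product `C/[N:7]=[C:1](\C#N)[CH2:4][CH2:2][CH:5]=[CH2:3]`, C1-N7 rises to a double bond and C4-C1 drops to a single bond. On the allyl side, C3-C5 rises to a double bond and C5-C2 drops to a single bond. The atoms N7, C3, C5, C2, C4 and C1 are the ones that take part; at the transition state the reacting atoms form a ring of six atoms, and its shape in the optimised structure is a boat.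

How high is the saddle point? Before any figure is accepted, a sceptic asks what kind of figure it is: which energy, counted from where, by which method, in which surroundings? The convention has to be fixed at this point: the level is ωB97M-V/def2-TZVP//B3LYP-D3(BJ)/def2-SVP in the gas phase and the energies are given in electronic energy, unless something else is named; a barrier is counted from the reactant at its lowest located minimum.

With that settled, the calculation finds a barrier in electronic energy above the reactant at its lowest located minimum at ωB97M-V/def2-TZVP//B3LYP-D3(BJ)/def2-SVP in the gas phase that comes to 41.2 kcal/mol.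

Is that figure a property of the saddle point alone, or also of the method chosen to evaluate it? What do other methods say for the same geometries? Set side by side, the barrier in electronic energy above the reactant at its lowest located minimum in the gas phase, always with the saddle point and the minima on both sides as optimised at B3LYP-D3(BJ)/def2-SVP, comes to 36.8 kcal/mol at B3LYP-D3(BJ)/def2-SVP, 35.4 kcal/mol at B3LYP-D3(BJ)/def2-TZVP, 38.7 kcal/mol at PBE0-D3(BJ)/def2-SVP, 41.2 kcal/mol at ωB97X-D/6-311+G(d,p) and 41.2 kcal/mol at ωB97M-V/def2-TZVP.

How does each stand against the method that produced the geometry itself? Keeping the functional and changing the basis set comes up as one case: going from B3LYP-D3(BJ)/def2-SVP to B3LYP-D3(BJ)/def2-TZVP//B3LYP-D3(BJ)/def2-SVP, in electronic energy in the gas phase, lowers the barrier, counted from the reactant at its lowest located minimum, by 1.4 kcal/mol. Changing the functional with the basis set kept is another: going from B3LYP-D3(BJ)/def2-SVP to PBE0-D3(BJ)/def2-SVP//B3LYP-D3(BJ)/def2-SVP, in electronic energy in the gas phase, raises the barrier, counted from the reactant at its lowest located minimum, by 1.8 kcal/mol. With both changed, going from B3LYP-D3(BJ)/def2-SVP to ωB97X-D/6-311+G(d,p)//B3LYP-D3(BJ)/def2-SVP, in electronic energy in the gas phase, raises the barrier, counted from the reactant at its lowest located minimum, by 4.3 kcal/mol.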